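`CCC(=O)[N-:7][N+:6](C)=[CH2:3].N#CC[CH:9]=[CH2:4]>>CCC(=O)[N:7]1[N:6](C)[CH2:3][CH2:4][C@H:9]1CC#N`

`CCC(=O)[N-:7][N+:6](C)=[CH2:3].COC(=O)[CH:9]=[CH2:4]>>CCC(=O)[N:7]1[N:6](C)[CH2:3][CH2:4][C@H:9]1C(=O)OC`

The two reactions drawn here belong to one class: read from left to right, each is a 1,3-dipolar cycloaddition of an azomethine imine to an alkene.

One change separates the two drawings: the group on C9 of the alkene. In the cyanomethyl member, C9 carries a methylene group that ends in a cyano group; in the methoxycarbonyl member, it carries a methyl ester, attached through its carbonyl carbon. The azomethine imine is the same molecule in both reactions. C3 is a methylene end, double-bonded to N6. N6 has a positive formal charge and a methyl group. N7, bonded to N6, has a negative formal charge and a propanoyl group. Each alkene is terminal, with C4 as its methylene end and C9 as its substituted carbon. Two bonds form in both members: C3-C4 and N7-C9. No bond is drawn as breaking. C3-N6 drops to a single bond, and C4-C9 drops to a single bond too. The varied group sits directly on C9, an atom that gains a bond. Each product is a saturated five-membered ring with two adjacent nitrogens. In that ring, N6 keeps its methyl group, N7 keeps its propanoyl group, and C9, bonded to N7, holds the varied group.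

The two barriers have the same kind of zero: the separated molecules; which barrier is the lower is said only for gaps over 1.0 kcal/mol; both levels use one set of geometries, optimised at B3LYP-D3(BJ)/def2-SVP; all barriers here are electronic energies in the gas phase.

At M06-2X/def2-TZVP the calculation gives 11.9 kcal/mol for the cyanomethyl member and 8.4 kcal/mol for the methoxycarbonyl member, a gap of 3.5 kcal/mol with the methoxycarbonyl member as the lower.

At ωB97M-V/def2-TZVP, the cyanomethyl member has a barrier of 11.3 kcal/mol and the methoxycarbonyl member one of 7.7 kcal/mol: the methoxycarbonyl member has the lower barrier, by 3.6 kcal/mol.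

The cyanomethyl member's barrier moves by -0.6 kcal/mol from M06-2X/def2-TZVP to ωB97M-V/def2-TZVP, the methoxycarbonyl member's by -0.7 kcal/mol; the gap, the methoxycarbonyl member's barrier less the cyanomethyl member's, goes from -3.5 kcal/mol to -3.6 kcal/mol: a move of 0.1 kcal/mol.

Taking the counted pairs of the class together, 242 pairs of 267 reactions, a single barrier moves by a median of 0.7 kcal/mol, the gap of a pair by a median of 0.2 kcal/mol, signs left aside; eight of ten gaps stay within 0.4 kcal/mol; the order that is called at M06-2X/def2-TZVP, in 189 pairs, stands at ωB97M-V/def2-TZVP in 182, is turned round in none and is too close to call in 7; this pair is among those counted.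

With a further pair of the class in view, carry the gap over from M06-2X/def2-TZVP to ωB97M-V/def2-TZVP unchanged and allow 0.4 kcal/mol, which covers eight cases of ten; a single barrier is another matter: its median move, 0.7 kcal/mol, is at least twice the gap's, 0.2 kcal/mol; the 0.4 kcal/mol comes from the spread of the gaps' moves and says nothing of the error of either level.

For this pair the gap's move is 0.1 kcal/mol: within the 0.4 kcal/mol that covers eight cases of ten; the pair's order holds: the methoxycarbonyl member has the lower barrier at M06-2X/def2-TZVP and at ωB97M-V/def2-TZVP.

How often such an estimate holds was counted on some computed cases of the class; for further cases it may hold less often.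

Each member's transition state is the endo one; the exo paths are not compared here.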